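Let us put `[H]/[N:7]=[C:1](/C=C)[CH2:5][CH:8](C)[OH:9]` on the board and read what sits where. C1 is the imine carbon: it carries N7, which has one hydrogen of its own, a vinyl group, and the methylene C5. C5 is joined to C8, and C8 bears a methyl group and the hydroxyl oxygen O9, whose hydrogen is H9. On the right side of the arrow we have two molecules, `C[CH:8]=[O:9]` and `C=C[C:1]([NH2:7])=[CH2:5]`.

Now the bookkeeping. N7-H9 forms. O9-H9 breaks, and C8-C5 breaks as well. In the drawn structures C8-O9 rises to a double bond, C5-C1 rises to a double bond, and C1-N7 drops to a single bond. If we trace the reacting atoms round, N7, C1, C5, C8, O9 and H9, we get a ring of six atoms at the transition state.

What do we want to know? Where do the atoms stand at the reactant end of the stretch in which the bonds change? Where on that stretch does the transition state lie? Does the hydrogen leave O9 and reach N7 in one motion, and does the path have one stage or several? How high is the climb?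

Two conventions go on the corner of the board. For the bonds, bond orders are Wiberg bond orders in the IAO basis and charges are IAO charges. For the energies, the level is B3LYP-D3(BJ)/def2-SVP in the gas phase and the energies are given in electronic energy, unless something else is named; a barrier is counted from the minimum at the reactant end of the path.

We begin at the reactant end and look at the gap between H9 and N7, at the hydroxyl bond, and at the carbon-carbon bond that has to go. In the calculation, 2% into the stretch of the path in which the bonds change, the electronic energy at B3LYP-D3(BJ)/def2-SVP in the gas phase stands at 7.6 kcal/mol above the minimum at the reactant end of the path; N7-H9 is 1.88 Å long (bond order 0.06), O9-H9 is 0.98 Å long (0.80), C8-C5 is 1.63 Å long (0.92).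

The next thing to ask is where the top of the path sits. According to the computed path, the transition state comes at 51% of the stretch of the path in which the bonds change, and judged by how far the bond changes have come, the transition state is central. For the hydrogen between its two partners, at the transition state, O9-H9 and N7-H9 are about equally far along. On the question of stages, the path has a single stage.

We can also mark where each of the three made or broken bonds passes its midpoint. N7-H9 is half changed at 49% of the stretch of the path in which the bonds change, O9-H9 is half changed at 49% of that stretch, and C8-C5 is half changed at 50% of that stretch.

Then the height. The saddle point corresponds to a barrier of 35.3 kcal/mol in electronic energy above the minimum at the reactant end of the path at B3LYP-D3(BJ)/def2-SVP in the gas phase. A single-point energy on the same geometries yields a barrier of 41.7 kcal/mol in electronic energy above the minimum at the reactant end of the path at ωB97M-V/def2-TZVP//B3LYP-D3(BJ)/def2-SVP in the gas phase.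

Past the top, we look at the same three distances again: how close H9 now is to N7, how distant it is from O9, and how wide the gap between C8 and C5 has become as the two fragments part. On the product side, 74% into the stretch of the path in which the bonds change, the electronic energy at B3LYP-D3(BJ)/def2-SVP in the gas phase stands at 27.1 kcal/mol above the minimum at the reactant end of the path; N7-H9 is 1.05 Å long (bond order 0.80), O9-H9 is 1.75 Å long (0.09), C8-C5 is 2.22 Å long (0.22).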